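The forecaster thought that this drawing offered no metal and no base to polarise either molecule: `C[C@H:7](C1CCC1)[OH:1].FC[CH:9]=[O:4]>>C[C:7](C1CCC1)=[O:1].FC[CH2:9][OH:4]`. As drawn, from left to right, this step is an uncatalysed transfer of two hydrogens from an alcohol to a carbonyl group. Partner A is `C[C@@H:7]([OH:1])C1CCC1`, which bears O1, H7, C7 and H1, and partner B is `[O:4]=[CH:9]CF`, which bears O4 and C9.

A synthetic chemist reads a drawing like this atom by atom. C7 carries a methyl group and a cyclobutyl group, and C9 carries a fluoromethyl group. H7 moves from C7 to C9, and H1 moves from O1 to O4. So H7-C7 and O1-H1 break, H7-C9 and H1-O4 form, C7-O1 rises to a double bond and C9-O4 drops to a single bond.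

The forecaster reasoned that two strong bonds weakening at once would be the main cost. It thought that the charge separation along the way would be only partly relieved. The fluoromethyl group next to C9 should make that carbon more willing to take a hydride, and that should trim the cost somewhat. The methyl and cyclobutyl groups on C7 should help carry the positive character developing there as H7 leaves. The forecaster concluded with a single figure for the barrier. Turning a secondary alcohol and an aldehyde into a ketone and a primary alcohol should be close to balanced in energy, and that should put the transition state about midway. The forecaster expected H7-C7 to be stretched substantially at that point, and it expected O1-H1 to be only moderately extended.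

What does the climb cost? Unless the sentence names something else, read every energy as electronic energy at ωB97M-V/def2-TZVP on geometries from B3LYP-D3(BJ)/def2-SVP in the gas phase and every barrier as measured from the complex of the two partners. The saddle point carries a single imaginary frequency of 1328i cm-1, and the path runs in one stage. Bending both molecules into that shape has its price on each side: the electronic distortion energy of partner A at B3LYP-D3(BJ)/def2-SVP in the gas phase, 41.8 kcal/mol, is larger than that of partner B, 14.9 kcal/mol. Against that stands an electronic interaction energy of -43.2 kcal/mol between the two distorted partners at the transition state at B3LYP-D3(BJ)/def2-SVP in the gas phase. The 41.8 kcal/mol of electronic energy to distort partner A, the 14.9 kcal/mol of electronic energy to distort partner B and the electronic interaction energy of -43.2 kcal/mol between them add up to the barrier of 13.5 kcal/mol in electronic energy above the separated molecules at B3LYP-D3(BJ)/def2-SVP in the gas phase. From one end of the path to the other there is a -7.5 kcal/mol reaction energy at ωB97M-V/def2-TZVP//B3LYP-D3(BJ)/def2-SVP in the gas phase, in electronic energy, between the minima at the two ends of the path. At this level and between these minima, the step lies further downhill than the near balance that the forecaster expected. The climb itself comes out as a barrier of 30.4 kcal/mol at ωB97M-V/def2-TZVP//B3LYP-D3(BJ)/def2-SVP in the gas phase, in electronic energy, above the complex of the two partners. The blind forecast of 38.0 kcal/mol for the barrier in electronic energy above the complex of the two partners at ωB97M-V/def2-TZVP//B3LYP-D3(BJ)/def2-SVP in the gas phase proved 7.6 kcal/mol too high.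

Next come the two bonds that break, each in turn. C7 holds H7 with H7-C7 at 1.11 Å at the reactant end of the path, and the optimised structure has H7-C7 at 1.36 Å at the transition state. The forecast of 1.40 Å for H7-C7 proved 0.04 Å too long, which counts as a hit. For the hydrogen on oxygen the calculation has O1-H1 at 0.97 Å at the reactant end of the path and O1-H1 at 1.13 Å at the transition state. The forecast of 1.15 Å for O1-H1 proved 0.02 Å too long, which counts as a hit. On the partner B side the two new bonds appear with H7-C9 at 1.31 Å and H1-O4 at 1.27 Å. At the finish come H7-C9 at 1.11 Å at the product end of the path and H1-O4 at 0.97 Å.

Lengths are one way to follow the bonds, and bond orders and charges are another. The charges are IAO charges and the bond orders are of Wiberg's kind, in the IAO basis, at B3LYP-D3(BJ)/def2-SVP. For the charge on the move, partner A has given up 0.27 e of charge at the transition state, and partner B has taken up 0.27 e of charge at the transition state. Between the frontier orbitals, the gap from the HOMO of partner A to the LUMO of partner B at B3LYP-D3(BJ)/def2-SVP, 5.8 eV, is smaller than the gap from the HOMO of partner B to the LUMO of partner A at B3LYP-D3(BJ)/def2-SVP, 8.8 eV.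

How far have the bonds come? For the hydrogen going from carbon to carbon, H7-C7 has made 54% of its change in bond order at the transition state, and H7-C9 has made 52% of its change in bond order. At the transition state, H7-C7 and H7-C9 are about equally far along. For the hydrogen going from oxygen to oxygen, O1-H1 has made 40% of its change in bond order at the transition state, and H1-O4 has made 41% of its change in bond order. At the transition state, H1-O4 and O1-H1 are about equally far along. Along the path H7-C7 and O1-H1 change together. Taking the four bonds as one set, on average the four forming and breaking bonds stand at 47% of their change in bond order at the transition state. The blind forecast that the transition state would be central holds: the saddle point is central.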